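Start with what sits on the reacting atoms in `O=[C:4]=[CH:1]F.O=[C:3]=[CH:7]C(F)(F)F>>O=[C:4]1[C@H:1](F)[C:3](=O)[C@@H:7]1C(F)(F)F`. As drawn, from left to right, this step is a [2+2] cycloaddition of two ketenes to a cyclobutane-1,3-dione. What do you find on C1? It bears one fluorine and one hydrogen, and a double bond joins it to C4, the carbon that carries the oxygen in this ketene. And in the partner? There C7 bears one hydrogen and the trifluoromethyl group, and a double bond joins it to C3, the carbon that carries the oxygen in that ketene. Which bonds must form? Two: C1-C3 joins the fluorine-bearing carbon of one molecule to the oxygen-bearing carbon of the other, and C4-C7 joins the oxygen-bearing carbon of the first molecule to the carbon with the trifluoromethyl group. What happens to the double bonds you started from? C1-C4 drops to a single bond, and C7-C3 drops to a single bond. The product is a four-membered carbon ring in which the carbonyl carbons C3 and C4 alternate with C1 and C7. Both C1 and C7 are drawn there as stereocentres. All barriers rest on electronic energies from B3LYP-D3(BJ)/def2-SVP; a solvent model enters by single points alone, on the geometries optimised in the gas phase; each barrier stands above the separated molecules. For this step the calculation gives a barrier of 9.9 kcal/mol in the gas phase and of 6.7 kcal/mol in a conductor-like polarizable continuum model of toluene, a shift of -3.2 kcal/mol with the change of medium. Across the 51 steps counted in this class, eight of ten shifts lie from -3.5 kcal/mol to -1.7 kcal/mol, around a median of -2.5 kcal/mol; this step, itself not counted, lies within that span. With a further step of the class in view, the barrier in the conductor-like model of toluene is estimated as the one in the gas phase less 2.5 kcal/mol, in most cases within 1.0 kcal/mol, the span's greatest distance from the median; such a margin leaves the continuum model's own error aside. For the step at hand, 9.9 kcal/mol less 2.5 kcal/mol gives 7.4 kcal/mol; computed in the conductor-like model of toluene, the barrier is 6.7 kcal/mol, a distance of 0.7 kcal/mol, inside the margin; with nothing taken off the gap would be 3.2 kcal/mol.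

How often such an estimate holds was counted on some computed cases of the class; for further cases it may hold less often.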